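The part that moves is the same in both drawings: a carbonyl carbon joined to an amide nitrogen that bears a hydrogen and an aromatic ring carbon. Molecule A, `C[C@@:1]1([C:8]([NH:5][c:2]2c(Cl)cc(C#N)c(C(F)(F)F)[cH:4]2)=[O:6])CC(C(F)(F)F)=N[NH:7]1`, holds this unit as O6 on C8 and C8-N5, with H5 and C2 on N5. C2 belongs to a six-membered aromatic ring that has a chlorine on the ring carbon beside C2, plus a cyano group and a trifluoromethyl group further round. C8 is attached to C1, a saturated carbon that bears a methyl group and sits in a five-membered ring; N7 of that ring, which bears a hydrogen, is bonded to C1. Molecule B, `COc1ccc(-c2cn[c:11]([NH:10][C:12](c3ccc(F)cc3)=[O:13])n2-c2ccccc2)cc1`, holds the unit as O13 on C12 and C12-N10, with H10 and C11 on N10. C11 lies in a five-membered aromatic ring with nitrogen on both sides of it; one of these nitrogens bears a phenyl group, and a ring carbon further along bears a methoxyphenyl group. C12 carries a fluorophenyl ring.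

Each shows a rotation about the carbon-nitrogen bond in an N-aryl amide. The drawings part at the neighbours of the axis: C8 holds a saturated carbon and C12 an aromatic ring carbon, while the ring on N5 is six-membered and the ring on N10 five-membered. OrbMol v2 (a neural network potential) gave both energies and geometries. The account starts with the drawing that carries N7 on C1.

C2 and H5 of molecule A trade places: C2 is on the side of O6 in the first minimum, H5 in the second minimum. The torsion angles trace that exchange. The torsion angle O6-C8-N5-H5 of molecule A reads 69° in the transition structure, against about 180° in the first minimum and about 10° in the second minimum. In the first minimum the torsion angle O6-C8-N5-C2 of molecule A is about 0°, at the transition state -68°, in the second minimum about -175°. At the saddle point both groups on N5 of molecule A lean toward O6, one on each face of the carbonyl plane. C8-N5 of molecule A reads 1.45 Å in the transition structure, against 1.37 Å in the first minimum and 1.37 Å in the second minimum. The total of the bond angles around N5 of molecule A goes from 360° in the first minimum to about 345° in the transition state and to 360° in the second minimum. C8-C1 of molecule A stays at 1.53 Å throughout. How far does H5 stand from N7 along the way? At the transition state the contact H5···N7 of molecule A comes to 3.7 Å; it is 2.1 Å in the first minimum and 3.9 Å in the second minimum. A turn about C1-C8 of molecule A comes with the motion. N5-C2 of molecule A turns as well on the way. The tilt about N5-C2, counted from flat, of molecule A goes from about 5° in the first minimum to about 20° at the saddle and to about 70° in the second minimum.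

The second path repeats the exchange on its own axis. C11 and H10 of molecule B trade places: C11 is on the side of O13 in the first minimum, H10 in the second minimum. At the saddle point C12-N10 of molecule B comes to 1.46 Å; it is 1.38 Å in the first minimum and 1.38 Å in the second minimum. A turn about C11-N10 of molecule B comes with the motion.

The potential approximates ωB97M-V/def2-TZVPD. Energies follow for these same points. Barriers start from the starting form, as gas-phase electronic energy. The first path carries an 18.3 kcal/mol barrier for molecule A. Each barrier comes from one starting conformer only. The step of molecule A ends 10.2 kcal/mol above its start, which leaves a barrier of 8.1 kcal/mol for the way back of molecule A. The second path runs over a barrier of 13.0 kcal/mol for molecule B; the end of molecule B lies 2.2 kcal/mol above the start.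

Does the saturated neighbour on C8, with N7 and its hydrogen, cost the rotation more than the aromatic ring on C12? From molecule B to molecule A the barrier goes up by 5.3 kcal/mol. A caution attaches to that figure. These molecules differ in more than the groups next to the axis. The search has its own limit too. One saddle point was computed per molecule, and more may exist.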